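The structure to examine is this: `n1(Cc2ccccc2)cc(nn1)[CH2:9][C@H:1]1[NH:11][CH2:10][C@@H:2]([OH:6])[C@H:8]([OH:7])[C@H:4]1[O:3]Cc1ccccc1`

Starting at the phenyl end, a methylene carbon leads to a nitrogen of the triazole ring. A carbon of that triazole carries the methylene C9, and C9 is bonded to C1 of the saturated ring. From C1 the ring runs through C4, which bears the benzyl ether oxygen O3, then C8 with the hydroxyl oxygen O7, C2 with the hydroxyl oxygen O6, and C10 to N11, which bears H11. The moving part is the ring itself, C4-C1-N11-C10-C2-C8. No bond forms or breaks: this is a piperidine ring moving out of its chair. O3 on C4 is equatorial, C9 on C1 is axial, H11 on N11 is axial, O6 on C2 is equatorial and O7 on C8 is equatorial in the starting chair. Behind energies and coordinates stands OrbMol v2, a neural network potential.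

The forecaster started from a cyclohexane-like path, in which torsions along a side of the ring were forced through eclipsing, with a half-chair-like crest and a fall into a twist-boat. It reasoned that the ring nitrogen eased the torsional cost a little, as N11 carried fewer substituents and had shorter bonds. It saw the oxygens on C4, C8 and C2 all equatorial in a well-organised chair, linked by a weak chain of hydrogen-bond contacts that twisting strained, and this raised the crest a little. Against this it set the axial arm on C1, whose contacts with hydrogens on C8 and C10 eased as C9 moved outward on leaving the chair. It also judged that a hydroxyl in the twist-boat might reach the ring nitrogen, the triazole or the benzyl ether oxygen, and that N11 could adjust its hydrogen at little cost. It therefore placed the end form below the usual gap and the barrier a little under that of the unadorned ring.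

A chair stands at the start and a boat-like form at the end. The potential was built to copy ωB97M-V with def2-TZVPD. A chair with an axial group need not be the lower of the ring's two chairs. Values are gas-phase electronic energy, measured from the starting minimum. The calculated path crosses a saddle point 11.5 kcal/mol above the start. The barrier belongs to a single initial conformer. On the barrier the forecaster offered 9.5 kcal/mol, which is 2.0 kcal/mol too low. The end lies 8.6 kcal/mol above the start. The forecast of 4.0 kcal/mol for the end minus the start was 4.6 kcal/mol too low. The ring's puckering amplitude moves from 0.55 Å through 0.57 Å at the top of the barrier to 0.72 Å. The total of the bond angles around N11 reads 336° at the top of the barrier, against about 335° in the chair and about 335° in the boat-like form. The boat-like form needs 2.9 kcal/mol for the reverse step. This is the first leg of a ring inversion; the way on to the other chair was not computed.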